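The methyl member is drawn as `C[C:2]#[N+:4][C-:3](C)[C:9](C)=[O:1]>>C[c:2]1[n:4][c:3](C)[c:9](C)[o:1]1`, and the dimethoxymethyl member as `COC(OC)[C-:3]([N+:4]#[C:2]C)[C:9](C)=[O:1]>>COC(OC)[c:3]1[n:4][c:2](C)[o:1][c:9]1C`. The pair shown is made of two reactions of a single class: each time, from left to right as drawn, a ring closure of a C-acyl nitrile ylide to an oxazole.

The two drawings differ at one position: C3 carries a methyl group in the methyl member and a dimethoxymethyl group in the dimethoxymethyl member, on both sides of the arrow. On the left-hand side of each reaction stands an open chain. C2 is triple-bonded to N4, which bears the formal positive charge; N4 is bonded to C3, which bears the formal negative charge; and C3 is bonded to the carbonyl carbon C9, whose oxygen is O1. On the right-hand side stands a neutral five-membered ring. The one new bond is C2-O1, which closes this ring between the nitrile carbon and the carbonyl oxygen. The C2-N4 triple bond and the C9-O1 double bond are gone, each pair of atoms remaining joined by a ring bond, and C3-C9 gains double-bond character. The varied group therefore sits on an atom whose bonds change, one end of C3-C9, and away from the new bond, with C9 between C3 and O1 and N4 between C3 and C2.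

The same structures, those optimised at B3LYP-D3(BJ)/def2-SVP, are used at both levels; which member has the lower, that is the more negative, reaction energy is said only for differences above 1.0 kcal/mol; either member's reaction energy is a difference between the reactant and the product, each at its lowest located minimum: right-hand side less left-hand side; the four reaction energies are electronic energies, computed for the gas phase. The methyl member has a reaction energy of -50.8 kcal/mol at M06-2X/def2-TZVP, the dimethoxymethyl member one of -46.4 kcal/mol, so that the methyl member lies 4.4 kcal/mol lower. At ωB97M-V/def2-TZVP the reaction energy of the methyl member is -52.3 kcal/mol and that of the dimethoxymethyl member -48.3 kcal/mol, so that the methyl member lies 4.0 kcal/mol lower. Run the dimethoxymethyl member's reaction forwards and the methyl member's backwards, on paper: the energy of that exchange is the dimethoxymethyl member's reaction energy less the methyl member's. From M06-2X/def2-TZVP to ωB97M-V/def2-TZVP, -1.5 kcal/mol is the shift of the methyl member's reaction energy and -1.9 kcal/mol that of the dimethoxymethyl member's; the difference was +4.4 kcal/mol and becomes +4.0 kcal/mol: a change of 0.4 kcal/mol. For this class the count runs over 40 pairs, which draw on 41 reactions: the median shift of a reaction energy is 1.4 kcal/mol in size, the median change of a difference 0.4 kcal/mol; eight in ten differences change by 1.1 kcal/mol or less; 27 pairs can be ranked at M06-2X/def2-TZVP, and at ωB97M-V/def2-TZVP the ranking is unchanged in 25, reversed in none and lost, as too close, in 2; this pair is one of the pairs counted for the class. In the case of one more pair from this class, the difference at ωB97M-V/def2-TZVP can be put equal to the one at M06-2X/def2-TZVP, a rule that is off by 1.1 kcal/mol or less eight times out of ten; the lower member stays the lower in 25 of 27 pairs that can be ranked; for a single reaction energy the median shift is 1.4 kcal/mol: at least twice a difference's 0.4 kcal/mol; the 1.1 kcal/mol reflects how the differences scatter, not how accurate either level is. For this pair the rule is off by 0.4 kcal/mol, a miss within the 1.1 kcal/mol that covers eight pairs in ten; the ranking is the same both times: the methyl member lies lower at M06-2X/def2-TZVP and at ωB97M-V/def2-TZVP.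

How often such an estimate holds was counted on some computed cases of the class; for further cases it may hold less often.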